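Which bonds are broken and made in `C[C@@H:5]1[CH:2]=[C:8](Br)[CH2:4][S:1]1(=O)=O>>C/[CH:5]=[CH:2]/[C:8](Br)=[CH2:4].O=[S:1]=O`, and what does the calculation give for the barrier of this step?

The step drawn here, read from left to right, is a cheletropic loss of sulfur dioxide from a 3-sulfolene to a diene.

C5-S1 and C4-S1 have to break, C5-C2 rises to a double bond, C8-C4 rises to a double bond, and C2-C8 drops to a single bond. No pair of atoms that starts unbonded ends up bonded.

The reactant `C[C@@H:5]1[CH:2]=[C:8](Br)[CH2:4][S:1]1(=O)=O` is a five-membered ring of four carbons and one sulfur, running S1, C5, C2, C8, C4 and back to S1. S1 carries two oxygen atoms, each doubly bonded, and its only bonds to carbon are the two ring bonds. C5 is a stereocentre as drawn and bears a methyl group and one hydrogen. C2 bears one hydrogen and is doubly bonded to C8. C8 bears the bromine. C4 is a methylene group lying between C8 and S1. The two carbons bonded to sulfur are therefore C5 and C4, the two ends of the four-carbon chain C5, C2, C8, C4.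

Two molecules stand on the right. S1 ends as sulfur dioxide, `O=S=O`, with its two oxygens and bonded to no carbon. The diene `[CH2:4]=[C:8](Br)/[CH:2]=[CH:5]/C` has its new double bonds at C5-C2 and C8-C4, joined by the single bond C2-C8. The double bond C5-C2 is drawn trans, with the methyl group on C5 and C8 on C2 at opposite sides. C4 is now a terminal methylene, and the stereocentre at C5 is gone.

The geometries come from B3LYP-D3(BJ)/def2-SVP; the barriers, electronic energies in the gas phase, count from the reactant at its lowest located minimum.

The barrier of this step: 30.7 kcal/mol at M06-2X/def2-TZVP; 32.6 kcal/mol at ωB97M-V/def2-TZVP; the move, +1.9 kcal/mol.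

Its class, 477 steps computed alike, has a median of +2.1 kcal/mol for that change, with eight of ten from +1.7 kcal/mol to +2.7 kcal/mol: this step lies inside that span.

In eight of ten or more of these steps the class's median, added to the barrier at M06-2X/def2-TZVP, gave the barrier at ωB97M-V/def2-TZVP to within 0.6 kcal/mol: on a next step of the class computed alike allow for that much.

This step's own sum, 32.8 kcal/mol, misses its barrier at ωB97M-V/def2-TZVP by 0.2 kcal/mol: within the allowance.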